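The one bond that has to be made in `CC(C)(C)[C:6](=[CH2:5])[CH-:9][N+:4]#[C:8]C>>CC(C)(C)[C:6]1=[CH:9][N:4]=[C:8](C)[CH2:5]1` is C8-C5, and none has to be broken. The reactant is an open chain with two formal charges on neighbouring atoms: C9 is a carbanion carbon with one hydrogen, and N4 is a positively charged nitrogen bonded to C9 and triple-bonded to C8. C8 carries a methyl group. On its other side C9 is bonded to C6, the inner carbon of a vinyl group, whose outer end is the methylene carbon C5. C6 also carries a tert-butyl group. As C5 closes onto C8, C6-C5 drops to a single bond, C9-C6 rises to a double bond and C8-N4 drops to a double bond. The product is a five-membered ring of four carbon atoms and one nitrogen, and it carries no formal charge. In it C5 is a methylene carbon lying between C6 and C8, and C9 is a ring carbon with one hydrogen, bonded to N4.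

For this reaction's class there is a card (the numbers of one class's reactions, counted together), made from 53 reactions that we computed ourselves; as drawn, each is a 1,5-electrocyclisation of a C-vinyl nitrile ylide; all of them start from a nitrile ylide with a prop-1-en-2-yl group on the carbanion carbon and a carbon group on the nitrile carbon, a C-vinyl nitrile ylide with methyl on the nitrile carbon and a group on the inner carbon of the vinyl group or a C-vinyl nitrile ylide with a para-substituted phenyl ring on the nitrile carbon. The setting: electronic energy, ωB97M-V/def2-TZVP//B3LYP-D3(BJ)/def2-SVP, the gas phase; a barrier is measured from the minimum at the reactant end of the path. 9.9 kcal/mol is the card's median barrier, and 9.1 kcal/mol to 10.8 kcal/mol holds eight of ten of its barriers. For a member left out, the estimate by the others' median lies 0.6 kcal/mol from its calculated barrier on the mean; it comes within two kcal/mol for 100% of the members. Left out in its turn, this reaction is given 9.9 kcal/mol. Calculated, this reaction's barrier is 10.4 kcal/mol. This reaction's barrier falls inside the span of eight of ten of the card's barriers. The estimate missed by 0.5 kcal/mol, too low; that is about as large as the card's mean error of 0.6 kcal/mol. At the saddle point, the card has C8-C5 between 2.43 Å and 2.46 Å in eight of ten reactions and estimates 2.45 Å; calculated: 2.46 Å.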